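Question: for the rearrangement `C=[C:7](C)[O:2][NH:4]CC>>C=[C:7](C)[N@@H+:4](CC)[O-:2]`, describe from the structures which bonds change, and then trace the course of the reaction along its path up to the barrier.

The answer begins with what the drawing of `C=[C:7](C)[O:2][NH:4]CC` shows. C7 is the inner carbon of an isopropenyl group: it carries a double bond to a terminal methylene carbon, a methyl group, and a single bond to O2. O2 is in turn bonded to N4, and N4 bears one hydrogen and an ethyl group. C7, O2 and N4 thus stand in a chain, with O2 in the middle.

In `C=[C:7](C)[N@@H+:4](CC)[O-:2]` the isopropenyl carbon sits on nitrogen. N4 now has four substituents, namely C7, O2, the ethyl group and its hydrogen, and it carries a formal positive charge. O2 keeps only its bond to N4 and carries a formal negative charge. The double bond, the methyl group and the ethyl group are drawn the same on both sides. Two bonds change: N4-C7 forms and C7-O2 breaks. The link between O2 and N4 is drawn single throughout, so the three reacting atoms form a ring of three atoms at the transition state, and the isopropenyl group shifts from one neighbour to the next.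

Three things remain open. Does the shift run through an intermediate? Where on the path does the transition state lie? How high is the barrier?

Two conventions are needed for the answers. For the bonds, by bond order is meant the Wiberg bond order in the IAO basis, by charge the IAO charge. For the energies, barriers are counted from the minimum at the reactant end of the path; unless something else is named they are given in electronic energy, in the gas phase, at B3LYP-D3(BJ)/def2-SVP.

On the matter of an intermediate, the calculation finds that the path runs in one stage.

Now the path itself, starting from the reactant end. The thing to look at is the distance from N4 to C7 across the three-membered ring, next to the bond that C7 still has to O2. The calculation gives a point where, 27% into the stretch of the path in which the bonds change, the electronic energy at B3LYP-D3(BJ)/def2-SVP in the gas phase stands at 31.7 kcal/mol above the minimum at the reactant end of the path; N4-C7 is 1.88 Å long (bond order 0.15), C7-O2 is 1.43 Å long (0.91).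

Where is the summit? According to the calculation, the transition state lies at 66% of the stretch of the path in which the bonds change. There, at the transition state, C7-O2 is less advanced than N4-C7. Its position can also be graded: judged by how far the bond changes have come, the transition state is late.

Next, look at the same two contacts near the product end, beyond the summit. The calculation gives a point where, 95% into the stretch of the path in which the bonds change, the electronic energy at B3LYP-D3(BJ)/def2-SVP in the gas phase stands at 42.9 kcal/mol above the minimum at the reactant end of the path; N4-C7 is 1.48 Å long (bond order 0.90), C7-O2 is 1.89 Å long (0.21).

Last comes the height of the summit. The calculation gives a 54.9 kcal/mol barrier in electronic energy above the minimum at the reactant end of the path at B3LYP-D3(BJ)/def2-SVP in the gas phase. With the energy taken again on the same geometry, it gives a 52.6 kcal/mol barrier in electronic energy above the minimum at the reactant end of the path at ωB97M-V/def2-TZVP//B3LYP-D3(BJ)/def2-SVP in the gas phase.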